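`CC(=O)O[C:9]1=[C:1](C)[CH2:8][O:7][C:5](=O)[CH2:2]1>>CC(=O)O[C:9]([C:1](C)=[CH2:8])=[CH2:2].O=[C:5]=[O:7]`

`C[C:1]1=[C:9](Br)[CH2:2][C:5](=O)[O:7][CH2:8]1>>C[C:1]([C:9](Br)=[CH2:2])=[CH2:8].O=[C:5]=[O:7]`

The pair shown is made of two reactions of a single class: from left to right as drawn, a retro-hetero-Diels-Alder loss of carbon dioxide from a 3,6-dihydro-2-pyranone to a diene each time.

The acetoxy member and the bromo member start from the same six-membered ring, with C9, C1, C8, O7, C5 and C2 in that order around it, and both give carbon dioxide. On the left-hand side of each reaction stands one molecule, a cyclic ester with a double bond between C9 and C1. On the right-hand side stand two molecules: carbon dioxide, built from C5, its carbonyl oxygen and O7, and an open-chain diene with the carbon chain C2, C9, C1, C8. The ring is opened at two places, as C2-C5 and C8-O7 break. C2-C9 rises to a double bond, and so do C1-C8 and O7-C5. C9-C1 drops to a single bond. The one group that is changed sits on C9: the acetoxy member has an acetoxy group there, bound through its oxygen, and the bromo member has a bromine atom. On both sides of each reaction the group stands on C9 itself, an atom whose bonds to C2 and C1 both change, and one bond away from C2, the atom that loses its link to C5.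

Either member's reaction energy is a difference between the separate, relaxed molecules of the two sides: right-hand side less left-hand side; what is compared throughout is the electronic reaction energy in the gas phase; reactants and products keep the structures optimised at B3LYP-D3(BJ)/def2-SVP, at whichever level their energy is computed; lower means further towards the negative; at 1.0 kcal/mol or less apart, two reaction energies are too close to call.

At B3LYP/def2-SVP the acetoxy member shows a reaction energy of 0.6 kcal/mol, the bromo member one of 1.9 kcal/mol, so that the acetoxy member lies 1.3 kcal/mol lower.

At B3LYP-D3(BJ)/def2-SVP the reaction energy of the acetoxy member is 4.3 kcal/mol and that of the bromo member 5.9 kcal/mol; the difference comes to 1.6 kcal/mol, and the lower value belongs to the acetoxy member.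

Subtracting the acetoxy member's reaction energy from the bromo member's gives the energy of a formal exchange: the bromo member's reaction forwards, the acetoxy member's backwards.

As the level changes, the acetoxy member's reaction energy shifts by +3.7 kcal/mol, the bromo member's by +4.0 kcal/mol; with its sign, the difference is +1.3 kcal/mol before and +1.6 kcal/mol after the change, 0.3 kcal/mol apart.

For 387 pairs from 306 reactions of the class, the median shift of a reaction energy is 4.5 kcal/mol in size, the median change of a difference 0.4 kcal/mol; eight in ten differences change by 0.9 kcal/mol or less; 276 pairs can be ranked at B3LYP/def2-SVP, and at B3LYP-D3(BJ)/def2-SVP the ranking is unchanged in 258, reversed in none and lost, as too close, in 18; this pair was itself counted.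

If a further pair from the class is to be judged, the difference at B3LYP-D3(BJ)/def2-SVP can be put equal to the one at B3LYP/def2-SVP, a rule that is off by 0.9 kcal/mol or less eight times out of ten; the ranking is kept in 258 of 276 ranked pairs; the 0.4 kcal/mol of a difference compares with 4.5 kcal/mol for a reaction energy on its own: at least double; the 0.9 kcal/mol reflects how the differences scatter, not how accurate either level is.

The rule, applied to this pair, misses by 0.3 kcal/mol, within the 0.9 kcal/mol allowed; the ranking is the same both times: the acetoxy member lies lower at B3LYP/def2-SVP and at B3LYP-D3(BJ)/def2-SVP.

How often such an estimate holds was counted on some computed cases of the class; for further cases it may hold less often.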